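`[Pd:6]([Cl:4])([C@@H:3](C(OC)=O)[CH2:1]c1cc(c(c(c1)Cl)-c1cscc1)[N+](=O)[O-])<-[P:5](c1ccccc1)(c1ccccc1)c1ccccc1`

The groups next to the palladium come first: C3 carries a methyl ester and C1, and C1 carries H1, another hydrogen and a benzene ring. That ring holds a chlorine, a nitro group and a thiophene ring on neighbouring positions. The step looks like this: `[Pd:6]([Cl:4])([C@@H:3](C(OC)=O)[CH2:1]c1cc(c(c(c1)Cl)-c1cscc1)[N+](=O)[O-])<-[P:5](c1ccccc1)(c1ccccc1)c1ccccc1>>[PdH:6]<-1([Cl:4])(<-[P:5](c2ccccc2)(c2ccccc2)c2ccccc2)<-[CH:1](=[CH:3]1C(=O)OC)c1cc([N+](=O)[O-])c(-c2cscc2)c(Cl)c1`. The ligands on Pd6 at the start include triphenylphosphine and chloride. The drawing shows a beta-hydride elimination at palladium. The aryl ring and the ester ride along while the chain next to the metal does the work. As drawn, Pd6-H1 forms, and C1-H1 breaks; C1 joins Pd6 as part of the bound alkene. Behind both energies and geometries stands the neural network potential OrbMol v2.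

The drawing leaves some things open. Is H1 already in touch with the metal before anything happens? The drawing omits it, but at the start H1 and C1 are already held by Pd6, an agostic contact. Where do the atoms stand around the palladium at each end of the step? At the start C3 stands across Pd6 from P5, at the end the former H1 from Cl4, and no rearranged form was calculated. Which way do the ester and the aryl ring point on the new carbon-carbon double bond? The bound alkene ends with its two groups on opposite sides of the double bond.

Now the shape at each point. How far has the hydrogen travelled at the saddle point? C1-H1 is 1.24 Å before the step and 1.64 Å at the transition state, and at the transition state Pd6-H1 is 1.55 Å, after the step 1.53 Å. Is the metal still holding C1 and C3 along the way? Before the step Pd6-C1 is 2.23 Å, at the transition state 2.21 Å, and Pd6-C3 passes from 2.06 Å before the step to 2.15 Å at the saddle and to 2.30 Å after the step. Does the link between C3 and C1 tighten as the alkene forms? At the saddle point C3-C1 measures 1.41 Å; it is 1.47 Å before the step and 1.36 Å after the step. The chloride and the phosphorus stay on the metal throughout. Before the step Pd6-Cl4 is 2.30 Å, at the saddle point 2.34 Å, after the step 2.39 Å, and Pd6-P5 goes from 2.32 Å before the step to 2.29 Å at the saddle point and to 2.25 Å after the step.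

How tall is the climb, and where does it end? OrbMol v2 imitates ωB97M-V/def2-TZVPD, and a small network trained at that level on like steps corrected its electronic energies. Those corrected values are the ones used here. The measure is gas-phase electronic energy, from the starting minimum. The step passes over a saddle point 1.6 kcal/mol above the start. A single initial conformer lies behind the barrier. The step ends 1.7 kcal/mol below its start. In one direction, forward or back, the barrier lies near the method's error. Zero-point energy is not part of the electronic energies, and a hydrogen moves in this step.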